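Notes to self on one pair of reactants and two ways of closing a ring. Start with `[S-:8][N+:7]#[C:4]c1ccc(Cl)cc1`: the chlorophenyl group sits on C4, C4 is bonded to N7, and N7 is bonded to S8. N7 carries the formal positive charge and S8 the formal negative one. Neither N7 nor S8 carries a substituent, and C4 has the aryl ring as its only one. The partner is `[CH2:5]=[CH:1]CC#N`, where C1 and C5 are the two ends of the double bond. C1 bears the cyanomethyl group and one hydrogen, and C5 is the bare methylene end.

The chain of C4, N7 and S8 has two ends, the double bond has two ends, and there are two ways to pair them. One way is the substituted carbon at carbon path: `Clc1ccc([C:4]#[N+:7][S-:8])cc1.N#CC[CH:1]=[CH2:5]>>N#CC[C@H:1]1[C:4](c2ccc(Cl)cc2)=[N:7][S:8][CH2:5]1`. Here C4-C1 forms and S8-C5 forms, and the cyanomethyl group ends up on the ring carbon next to the aryl-bearing carbon, as in `N#CC[C@@H]1CSN=C1c1ccc(Cl)cc1`. The other way is the substituted carbon at sulfur path: `Clc1ccc([C:4]#[N+:7][S-:8])cc1.N#CC[CH:1]=[CH2:5]>>N#CC[C@H:1]1[S:8][N:7]=[C:4](c2ccc(Cl)cc2)[CH2:5]1`. Here C4-C5 forms and S8-C1 forms, and the cyanomethyl group ends up on the ring carbon bonded to S8, as in `N#CC[C@@H:1]1[CH2:5][C:4](c2ccc(Cl)cc2)=[N:7][S:8]1`. On both paths C1-C5 drops to a single bond and C4-N7 ends as the ring's carbon-nitrogen double bond. Both products are five-membered rings with sulfur and nitrogen side by side.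

The forecaster reasoned that the cyano group would perturb the double bond only weakly, with one saturated carbon in between. It reasoned that C5 would carry the larger orbital coefficient in both frontier orbitals. The forecaster thought that the strongest bonding contact would be C4 to C5, and that S8 would close onto C1 from a longer distance. The forecaster argued that the cyanomethyl group on C1 would sit badly beside the chlorophenyl ring on C4, and that next to S8 it would cost little. The forecaster expected that the substituted carbon at sulfur path would have the lower barrier. The forecaster judged that the alkene would be only weakly polarized, and that the two ends of the dipole would not differ strongly toward it. It guessed a figure for the gap between the two barriers.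

The level is ωB97M-V/def2-TZVP//B3LYP-D3(BJ)/def2-SVP in the gas phase and the energies are given in electronic energy, unless something else is named; a barrier is counted from the separated molecules. Taking the pair of barriers, the blind forecast that the substituted carbon at sulfur path would have the lower barrier holds: the barrier in electronic energy above the separated molecules at ωB97M-V/def2-TZVP//B3LYP-D3(BJ)/def2-SVP in the gas phase on the substituted carbon at carbon path, 9.1 kcal/mol, is higher than that on the substituted carbon at sulfur path, 7.6 kcal/mol. The blind forecast of 1.5 kcal/mol for the gap by which the substituted carbon at sulfur path would lie below the other, both barriers taken in electronic energy above the separated molecules at ωB97M-V/def2-TZVP//B3LYP-D3(BJ)/def2-SVP in the gas phase, came out exactly right, which counts as a hit. The substituted carbon at sulfur path is favoured over the substituted carbon at carbon path, of the paths computed, and the barrier in electronic energy above the separated molecules at ωB97M-V/def2-TZVP//B3LYP-D3(BJ)/def2-SVP in the gas phase of the substituted carbon at carbon path lies 1.5 kcal/mol above that of the substituted carbon at sulfur path. One more pair of barriers goes beside these: the barrier in electronic energy above the separated molecules at B3LYP-D3(BJ)/def2-SVP in the gas phase on the substituted carbon at sulfur path, 3.3 kcal/mol, is lower than that on the substituted carbon at carbon path, 4.9 kcal/mol. On the product side of each path, the reaction energy in electronic energy between the separate, relaxed molecules of the two sides at ωB97M-V/def2-TZVP//B3LYP-D3(BJ)/def2-SVP in the gas phase on the substituted carbon at carbon path, -52.7 kcal/mol, is higher than that on the substituted carbon at sulfur path, -53.9 kcal/mol.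

Now the transition states themselves. By bond order is meant the Wiberg bond order in the IAO basis, by charge the IAO charge, at B3LYP-D3(BJ)/def2-SVP. The transition state is early in both paths. For the progress of the forming bonds, the two paths are about the same in the mean share of their change in bond order that the two forming bonds have made and the synchronicity, all at the transition state. Looking at the substituted carbon at carbon path alone, S8-C5 and C4-C1 are about equally far along at the transition state of the substituted carbon at carbon path.

What remains to compare is how charge is spread over the atoms that make the new bonds. The substituted carbon at carbon path shows 0.10 e on C4 at the transition state of the substituted carbon at carbon path, -0.17 e on C1 and -0.28 e on C5. The substituted carbon at sulfur path shows 0.12 e on C4 at the transition state of the substituted carbon at sulfur path, -0.32 e on C5 and -0.12 e on C1. Then S8 on its own: the charge on S8 at the transition state of the substituted carbon at sulfur path, 0.03 e, is more negative than that at the transition state of the substituted carbon at carbon path, 0.08 e. Does the charge on S8 at the transition state go along with the barrier in this pair? In this pair the lower barrier in electronic energy above the separated molecules at ωB97M-V/def2-TZVP//B3LYP-D3(BJ)/def2-SVP in the gas phase goes with the less positive charge on S8 at the transition state.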